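The pentafluorophenyl member: `C[C:7](c1c(F)c(F)c(F)c(F)c1F)=[CH2:4].C[C:6](=[O:3])[O:5][OH:9]>>C[C@:7]1(c2c(F)c(F)c(F)c(F)c2F)[CH2:4][O:9]1.C[C:6]([OH:3])=[O:5]`. The dimethoxymethyl member: `COC(OC)[C:7](C)=[CH2:4].C[C:6](=[O:3])[O:5][OH:9]>>COC(OC)[C@:7]1(C)[CH2:4][O:9]1.C[C:6]([OH:3])=[O:5]`. Each of the two reactions drawn here, read from left to right, is an epoxidation of an alkene by a peracid (the Prilezhaev reaction).

The one change between the two structures is the group on C7. In the pentafluorophenyl member that group is a benzene ring with five fluorine atoms, joined to C7 through its sixth ring carbon. In the dimethoxymethyl member it is a single carbon bearing one hydrogen and two methoxy groups. Either way the group is bonded directly to C7, an atom that gains a bond in the reaction. Both alkenes otherwise have the same frame: C7 bears a methyl group and is double-bonded to C4, a methylene end. The partner in both members is peracetic acid, whose C6 carries a methyl group, the carbonyl oxygen O3 and O5, and O5 is joined to O9, which bears H9. Three bonds form: C4-O9, C7-O9 and H9-O3. Two break: O9-O5 and O9-H9. C4-C7 drops to a single bond. On the acid side, O5-C6 rises to a double bond and C6-O3 drops to a single bond. The products are an epoxide and acetic acid. The epoxide is a three-membered ring of two carbons and one oxygen. Its ring atoms are C4, C7 and O9, and C7 keeps both the methyl group and the varied group. In the acetic acid, O5 is the carbonyl oxygen and O3 carries the former H9.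

No lower barrier is named where the two lie within 1.0 kcal/mol; both members' barriers are counted from the separated molecules; no structure is optimised anew for the other kind of energy: geometries and harmonic frequencies are those of B3LYP-D3(BJ)/def2-SVP; the barriers are given at B3LYP-D3(BJ)/def2-SVP, in the gas phase, all of them; 298.15 K and 1 atm, ideal gas, are the conditions of the free energies; two freely moving molecules have become one body at the saddle point, which trades translation and rotation for vibration, and the free energy counts this trade where the electronic energy does not. In electronic energy the barrier is 12.5 kcal/mol for the pentafluorophenyl member and 9.0 kcal/mol for the dimethoxymethyl member, a gap of 3.5 kcal/mol with the dimethoxymethyl member as the lower. In free energy the calculation gives 23.3 kcal/mol for the pentafluorophenyl member and 20.7 kcal/mol for the dimethoxymethyl member; between the two lies a gap of 2.6 kcal/mol, the dimethoxymethyl member being the lower. The barriers move by +10.8 kcal/mol for the pentafluorophenyl member and by +11.7 kcal/mol for the dimethoxymethyl member between electronic energy and free energy; the dimethoxymethyl member's barrier less the pentafluorophenyl member's makes a gap of -3.5 kcal/mol before the change and of -2.6 kcal/mol after, a move of 0.9 kcal/mol. Taking the counted pairs of the class together, 551 pairs of 404 reactions, the sizes of the moves have these medians: 10.9 kcal/mol for a barrier, 0.3 kcal/mol for a gap; for eight of ten gaps the move is 0.8 kcal/mol or less; 390 of the pairs have a gap that is called in electronic energy: in free energy the order is kept in 361 of these, turned round in none and too close to call in 29; this pair is one of those counted. As for a further pair of this class, take the gap in electronic energy as the estimate of the gap in free energy, usually to within 0.8 kcal/mol; a single barrier is another matter: its median move, 10.9 kcal/mol, is at least twice the gap's, 0.3 kcal/mol; how true the harmonic treatment is lies outside these numbers. Here the gap moves by 0.9 kcal/mol, which is beyond the allowance of 0.8 kcal/mol; the pair's order holds: the dimethoxymethyl member has the lower barrier in electronic energy and in free energy.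

How often such an estimate holds was counted on some computed cases of the class; for further cases it may hold less often.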